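Start with the drawing, and with what sits on the atoms that react: `CC(=O)[N-:5][N+:7](C)=[CH2:8].C[C:3](C#N)=[CH2:9]>>CC(=O)[N:5]1[N:7](C)[CH2:8][CH2:9][C@:3]1(C)C#N`. The step drawn here, read from left to right, is a 1,3-dipolar cycloaddition of an azomethine imine to an alkene.

The first molecule, `[CH2:8]=[N+:7](C)[N-:5]C(C)=O`, brings three reacting atoms in a row: N5, N7 and C8. N5 stands at one end; it carries the formal negative charge and an acetyl group, and it is bonded to N7. N7, in the middle, carries the formal positive charge and a methyl group, and it is joined by a double bond to C8. C8 is a methylene end with two hydrogens and no substituent.

The second molecule, `[CH2:9]=[C:3](C)C#N`, is an alkene with two unlike ends. C9 is a methylene end with two hydrogens. C3 has no hydrogen and carries a methyl group and a cyano group.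

Two bonds form in this step. C8-C9 is the new bond between the two methylene ends, and N5-C3 is the new bond between the acetyl-bearing nitrogen and the substituted alkene carbon. C8-N7 drops to a single bond, and C9-C3 drops to a single bond. The nitrogen-nitrogen bond stays in place as drawn, and the acetyl group and the cyano group keep their own bonds.

What is new in `CC(=O)[N:5]1[N:7](C)[CH2:8][CH2:9][C@:3]1(C)C#N` is a five-membered ring of two nitrogens and three carbons, with both formal charges gone. C3 now bears N5, C9, the methyl group and the cyano group, and the product is drawn with a defined configuration at that carbon.

On geometries from B3LYP-D3(BJ)/def2-SVP throughout: electronic energies in the gas phase, with barriers from the separated molecules. This step's numbers are for its exo transition state, which lies above the endo one. The barrier of this step: 12.1 kcal/mol at M06-2X/def2-TZVP; 11.9 kcal/mol at ωB97M-V/def2-TZVP; the move, -0.2 kcal/mol. The class's own record, 95 steps computed alike: a median move of -0.2 kcal/mol, eight of ten from -0.7 kcal/mol to +0.1 kcal/mol: this step lies inside that span. Between M06-2X/def2-TZVP and ωB97M-V/def2-TZVP the class's median move is small, -0.2 kcal/mol: on a next step of this class computed alike it is the allowance that counts: 0.5 kcal/mol around the barrier at M06-2X/def2-TZVP with the median added, as in eight of ten or more of these steps. For this step the sum is 11.9 kcal/mol and the barrier at ωB97M-V/def2-TZVP 11.9 kcal/mol: 0.0 kcal/mol apart, within the allowance.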